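Question: for the rearrangement `[H]/[N:2]=[C:5](\C)[N:1](N)[C:3](N)=O>>C/[C:5](=[N:1]/N)[NH:2][C:3](N)=O`, what did a forecast made from the structures alone say about the saddle point and the barrier, and what does the calculation give?

On seeing the structures, the forecaster thought of an acyl group handed from one nitrogen of an amidine unit to the other. The forecaster reasoned that the carbonyl carbon would have to straddle both nitrogens in a small ring. It reasoned that such a ring would force a poor angle of approach onto the carbonyl carbon, so the barrier was expected to lie above that of ordinary addition and elimination steps at a carbonyl group. The forecaster argued that the imine nitrogen should be a reasonable nucleophile, and that the carbonyl carbon should be electrophilic enough to accept it. It thought that the amino group on the departing nitrogen would weaken the bond to be broken. These helps were expected to take something off the barrier without changing its character. The forecaster judged the exchange to be close to symmetric, with two nitrogens trading the same carbon. Both partial bonds should then be stretched to about the same extent, with the breaking bond expected to be slightly the shorter of the two. From that symmetry the forecaster concluded that the transition state would be central.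

Now the structures as drawn. In the reactant `[H]/[N:2]=[C:5](\C)[N:1](N)[C:3](N)=O` the carbamoyl carbon C3 is bonded to N1, which also bears an amino group and is bonded to C5. C5 carries a methyl group and a double bond to N2, which bears a hydrogen. In the product `C/[C:5](=[N:1]/N)[NH:2][C:3](N)=O` C3 is bonded to N2, and C5 is doubly bonded to N1. So C3-N1 breaks and N2-C3 forms. N2-C5 drops to a single bond and C5-N1 rises to a double bond. The reacting atoms N1, C5, N2 and C3 form a ring of four atoms at the transition state.

The question of geometry comes next. The saddle point shows lengths of 1.76 Å for C3-N1 and 1.76 Å for N2-C3 at the transition state. For the electronic picture a convention is needed: charges are IAO charges and bond orders are Wiberg bond orders in the IAO basis, at B3LYP-D3(BJ)/def2-SVP on the data set's geometries. The two bonds to the migrating carbon show a bond order of 0.52 for C3-N1 at the transition state and a bond order of 0.56 for N2-C3. The amidine frame shows a bond order of 1.38 for N2-C5 and a bond order of 1.47 for C5-N1. On how far each of the two bonds to C3 has come: C3-N1 stands at 50% of its change in bond order, and N2-C3 stands at 49% of its change in bond order. The charges at the ring atoms give C3 with a charge of 0.50 e, N2 with a charge of -0.44 e and N1 with a charge of -0.16 e.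

What remains is the height of the saddle point. On the energies: barriers are counted from the reactant as the data set optimised it on its own; unless something else is named they are given in electronic energy, in the gas phase, at B3LYP-D3/TZVP. The RGD1 data set gives the energies, at B3LYP-D3/TZVP; ours, on the set's geometries, are the bond orders and charges, at B3LYP-D3(BJ)/def2-SVP; the set assigned the saddle point to this reaction with a trained classifier, and it reports no path followed from it at a DFT level. The data set lists this step in the opposite direction: the side told here as the reactant is the one that it lists as the product, and the barrier told here is counted from the data set's own energies of the saddle point and of that side. The calculation gives a barrier in electronic energy at B3LYP-D3/TZVP in the gas phase (above the reactant as the data set optimised it on its own) that comes to 45.2 kcal/mol. Between the two sides the calculation gives a reaction energy of -1.0 kcal/mol in electronic energy at B3LYP-D3/TZVP in the gas phase (between the molecules of the two sides, each as the data set optimised it on its own). For the way back it gives a reverse barrier of 46.2 kcal/mol in electronic energy at B3LYP-D3/TZVP in the gas phase (above the product as the data set optimised it on its own).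

The verdicts can now be taken item by item. On the position of the saddle point: the blind forecast that the transition state would be central holds: the saddle point is central. On the breaking bond: the blind forecast of 1.93 Å for C3-N1 at the transition state came out 0.17 Å too long. On the forming bond: the forecast of 1.97 Å for N2-C3 came out 0.21 Å too long. On the height: the blind forecast of 36.0 kcal/mol for the barrier in electronic energy at B3LYP-D3/TZVP in the gas phase (above the reactant as the data set optimised it on its own) came out 9.2 kcal/mol too low.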